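The bonds to be made and broken are named by the atom labels of the reaction as drawn: `C[N-:7][N+:8]#[C:4]c1ccc(F)cc1.FC(F)(F)[N:5]=[CH2:1]>>C[N:7]1[N:8]=[C:4](c2ccc(F)cc2)[N:5](C(F)(F)F)[CH2:1]1`. The step drawn here, read from left to right, is a 1,3-dipolar cycloaddition of a nitrile imine to an imine. Two bonds form, C4-N5 and N7-C1. The carbon end of the nitrile imine, C4, meets the nitrogen of the imine, N5, while the nitrogen end of the nitrile imine, N7, meets the carbon of the imine, C1. No bond breaks outright; what gives way is bond multiplicity. C4-N8, drawn as a triple bond in the nitrile imine, drops to a double bond. N5-C1, drawn as a double bond in the imine, drops to a single bond.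

The nitrile imine on the left is `C[N-:7][N+:8]#[C:4]c1ccc(F)cc1`. Its formal charges stand on neighbouring nitrogens: N7 carries the negative one and N8 the positive one. N7 bears a methyl group, and C4 bears a para-fluorophenyl ring. The imine on the left is `FC(F)(F)[N:5]=[CH2:1]`. Its C1 is a methylene end, and its N5 bears a trifluoromethyl group.

The right side holds one molecule, `C[N:7]1[N:8]=[C:4](c2ccc(F)cc2)[N:5](C(F)(F)F)[CH2:1]1`. No atom is lost: every atom of both molecules reappears in it. Its new ring has five atoms. The nitrile imine supplies three of them, N7, N8 and C4, and the imine supplies two, N5 and C1. N7 and N8 are both formally neutral in the product.

Energies, geometries and harmonic frequencies alike come from B3LYP-D3(BJ)/def2-SVP, gas phase; in this class two molecules become one; the two reaction energies told here are taken between the separate, relaxed molecules of the two sides, as the product side's energy less the reactant side's; free energies are for ideal gases at 298.15 K, each species at 1 atm. In electronic energy the reaction energy is -63.1 kcal/mol, in free energy -43.4 kcal/mol: this step's correction comes to +19.7 kcal/mol. Two molecules end as one, so free motion has turned into vibration: the entropy term alone comes to +16.2 kcal/mol; the rest of the correction, +3.5 kcal/mol, is zero-point energy and thermal enthalpy. Leaving the class aside and counting all 22,021 computed steps in which two molecules become one, none larger than 28 non-hydrogen atoms, the corrections centre on a median of +18.1 kcal/mol, with four in five between +16.1 kcal/mol and +19.7 kcal/mol; for a similar step of a class not counted here: add 18.1 kcal/mol to its electronic reaction energy; margin 2.0 kcal/mol. The margin is too narrow for some kinds of joining, though, whose correction is only about 15 kcal/mol. Narrowed to this class (49 counted steps) the median correction is +19.2 kcal/mol and four in five fall between +18.1 kcal/mol and +20.5 kcal/mol; this step's own correction lies inside that range. With the class known, add 19.2 kcal/mol to a further step's electronic reaction energy to get the one in free energy, with a margin of 1.3 kcal/mol, that range's farthest reach from its median; neither margin says how accurate a reaction energy is at this level: each measures the spread of the correction. This step by the coarser rule: -45.0 kcal/mol, against -43.4 kcal/mol from the calculation, a gap of 1.6 kcal/mol, inside that rule's margin of 2.0 kcal/mol. With the class known, -63.1 kcal/mol plus 19.2 kcal/mol comes to -43.9 kcal/mol, which leaves 0.5 kcal/mol to the computed -43.4 kcal/mol, inside the class's margin of 1.3 kcal/mol; on this step the class's rule is the closer of the two.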